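What could the forecaster see, and what not? It saw the drawn structures, the list of bonds that change, the method and the medium. It saw no energy, no length and no bond order. I start from the same place.

I name the two molecules before anything else: partner A is `[CH2:6]=[CH:7][C:1](=[CH2:9])C(F)(F)F`, which bears C1, C6, C7 and C9, and partner B is `C[N:2]=[O:4]`, which bears N2 and O4. The whole step reads `FC(F)(F)[C:1]([CH:7]=[CH2:6])=[CH2:9].C[N:2]=[O:4]>>C[N:2]1[CH2:6][CH:7]=[C:1](C(F)(F)F)[CH2:9][O:4]1`. I read the drawing. In the four-carbon chain, C9 is joined to C1, C1 to C7, and C7 to C6. The trifluoromethyl group stands on C1. On the other molecule, a methyl group stands on N2, and N2 is doubly bonded to O4. The two ends of the chain meet the two atoms of the nitroso group. C6-N2 forms. C9-O4 forms. C6-C7 drops to a single bond, and so does C1-C9. C7-C1 rises to a double bond. N2-O4 drops to a single bond. The product is a six-membered ring. That much is plain drawing.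

Now the forecast. The forecaster reasoned that the nitroso group is strongly polarized, with its empty orbital concentrated on nitrogen. It expected the bond to nitrogen to be the shorter of the two new bonds at the saddle point. The forecaster thought the trifluoromethyl group would make the neighbouring chain end the poorer donor, so that the bond to oxygen would come late. For the barrier, the forecaster argued that nitroso compounds should react readily. It expected the trifluoromethyl group to weaken the chain's donor ability and so to push the barrier up somewhat. The forecaster reasoned that joining two molecules into one would cost entropy, and that this would add to the free energy. With both new bonds expected to be long still, the forecaster concluded that the saddle point would lie early.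

I turn to the calculation, geometry before energy. The reacting atoms form a ring of six atoms at the saddle point, endo. I take the nitrogen end. The optimised structure has C6-N2 at 1.93 Å at the transition state. The forecast of 2.05 Å for C6-N2 was 0.12 Å too long, which counts as a hit. Next, the oxygen end. There I find C9-O4 at 2.59 Å. On this second length, the forecast of 2.35 Å for C9-O4 was 0.24 Å too short.

What moves at the saddle point? The structure carries a single imaginary frequency of 374i cm-1. Within that mode, C6-N2 makes up 97% of the stretching of the two forming bonds in the imaginary mode.

Then the height. One convention before any energy: barriers are counted from the separated molecules; unless something else is named they are given in free energy (harmonic, 1 M), in the gas phase, at M06-2X/def2-TZVP//B3LYP-D3(BJ)/def2-SVP. I split the electronic part into its terms: the 10.3 kcal/mol of electronic energy to distort partner A, the 2.0 kcal/mol of electronic energy to distort partner B and the electronic interaction energy of -10.4 kcal/mol between them add up to the barrier of 1.9 kcal/mol in electronic energy above the separated molecules at B3LYP-D3(BJ)/def2-SVP in the gas phase. The climb in free energy comes out as a 23.3 kcal/mol barrier in free energy (harmonic, 1 M) above the separated molecules at M06-2X/def2-TZVP//B3LYP-D3(BJ)/def2-SVP in the gas phase. The blind forecast of 22.0 kcal/mol for the barrier in free energy (harmonic, 1 M) above the separated molecules at M06-2X/def2-TZVP//B3LYP-D3(BJ)/def2-SVP in the gas phase was 1.3 kcal/mol too low, which counts as a hit. Beyond the saddle point, the calculation finds a reaction energy of -22.1 kcal/mol in free energy (harmonic, 1 M) between the separate, relaxed molecules of the two sides at M06-2X/def2-TZVP//B3LYP-D3(BJ)/def2-SVP in the gas phase.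

One question is left. How far have the bonds come at the saddle point? I fix the terms: by bond order is meant the Wiberg bond order in the IAO basis, by charge the IAO charge, at B3LYP-D3(BJ)/def2-SVP. At the nitrogen end, C6-N2 has covered 44% of the way to its product bond order at the transition state. At the oxygen end, C9-O4 has covered 13% of the way to its product bond order. Over both bonds, the two forming bonds have made 29% of their change in bond order on average. As to where the saddle point lies on the path, the blind forecast that the transition state would be early holds: this is an early transition state.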